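`O=[C:4]=[C:3](Cl)Cl.CCOC(=O)[C:7]#[C:1]CC`

C3-C7 and C4-C1 are the two bonds you have to make in `O=[C:4]=[C:3](Cl)Cl.CCOC(=O)[C:7]#[C:1]CC>>CCOC(=O)[C:7]1=[C:1](CC)[C:4](=O)[C:3]1(Cl)Cl`. The step drawn here, read from left to right, is a [2+2] cycloaddition of a ketene with an alkyne to a cyclobutenone. What are the two molecules? The ketene is dichloroketene, `O=[C:4]=[C:3](Cl)Cl`: C4 is its central carbon, double-bonded to oxygen on one side and to C3 on the other, and C3 carries both chlorines. The alkyne is `CC[C:1]#[C:7]C(=O)OCC`, with its triple bond between C7 and C1. What sits on those two carbons? C7 bears the ethyl ester group and C1 bears an ethyl group. And what has to break? As drawn, no bond is lost outright. Instead, C3-C4 drops to a single bond, and C1-C7, drawn triple in the alkyne, is drawn double in the product, `CCOC(=O)[C:7]1=[C:1](CC)[C:4](=O)[C:3]1(Cl)Cl`. What is new in that product? You now have a four-membered ring of C1, C7, C3 and C4, in which C3 is a saturated carbon with its two chlorines and C4 is a ring ketone carbon. On geometries from B3LYP-D3(BJ)/def2-SVP throughout: electronic energies in the gas phase, with barriers from the separated molecules. This step's barrier reads 19.7 kcal/mol at M06-2X/def2-TZVP and 18.7 kcal/mol at ωB97M-V/def2-TZVP, a move by -1.0 kcal/mol. In its class 102 steps are computed alike, median move -0.8 kcal/mol; the middle eight tenths reach from -1.5 kcal/mol to 0.0 kcal/mol: this step lies inside that span. On a next step computed alike the M06-2X/def2-TZVP barrier and the class's median together estimate the barrier that ωB97M-V/def2-TZVP would give, allowance 0.8 kcal/mol: it held in eight of ten or more of these steps. If nothing is added, this step's barrier at M06-2X/def2-TZVP is 1.0 kcal/mol off the one at ωB97M-V/def2-TZVP; after the median is added the sum, 18.9 kcal/mol, stands 0.2 kcal/mol away, within the allowance. The 102 steps counted do not include this step.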